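What happens to the atoms when this nitrile sulfide meets this alkyne, and what barrier belongs to the step?

Start with the groups in the drawing, `FC(F)[C:7]#[N+:4][S-:5].FC(F)(F)[C:1]#[CH:9]>>FC(F)[c:7]1[n:4][s:5][cH:9][c:1]1C(F)(F)F`: a difluoromethyl group sits on C7 and a trifluoromethyl group sits on C1. As drawn, from left to right, this step is a 1,3-dipolar cycloaddition of a nitrile sulfide to an alkyne.

Take the nitrile sulfide. Its reacting chain runs from C7 through N4 to S5, with a triple bond between C7 and N4 and a single bond between N4 and S5. N4 carries a formal positive charge and S5 a formal negative charge, so the two charges stand on neighbouring atoms. The two ends of this chain, C7 and S5, are the atoms that take up new bonds.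

Now the alkyne. C1 and C9 are joined by a triple bond; C1 carries the trifluoromethyl group, and C9 carries one hydrogen.

Two bonds form in this step. C7-C1 forms between the two carbons that bear the fluorinated groups. S5-C9 forms between the sulfur and the alkyne carbon that bears the hydrogen. Nothing breaks, and every atom of both molecules stays in the product. C7-N4 and C1-C9 are drawn as triple bonds on the left and as ring bonds on the right, and the order of each goes down.

The product is a five-membered ring of three carbons, one nitrogen and one sulfur, with no formal charges. Its two fluorinated groups stand on neighbouring ring carbons, and the hydrogen stands on the ring carbon bonded to sulfur.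

Both barriers are electronic energies in the gas phase, counted from the complex of the two partners, on geometries from B3LYP-D3(BJ)/def2-SVP. The two molecules first bind to a complex that lies 7.1 kcal/mol below them at B3LYP-D3(BJ)/def2-SVP; from the separated molecules the saddle point stands at 1.2 kcal/mol: the barriers here count from the complex, where the climb starts. One caution: in a basis of this size each partner borrows the other's basis functions once the two are close, which lowers the complex and the transition state by a few kcal/mol against the separated molecules (basis-set superposition). This step's barrier reads 8.3 kcal/mol at B3LYP-D3(BJ)/def2-SVP and 10.3 kcal/mol at ωB97M-V/def2-TZVP, a move by +2.0 kcal/mol. That move has a median of +2.1 kcal/mol in its class (363 steps computed alike) and runs from +0.8 kcal/mol to +3.1 kcal/mol in eight of ten: this step lies inside that span. A next step of this class computed alike: its barrier at B3LYP-D3(BJ)/def2-SVP plus the class's median, give or take 1.3 kcal/mol, is what to expect at ωB97M-V/def2-TZVP: it held in eight of ten or more of these steps. This step's own sum, 10.4 kcal/mol, misses its barrier at ωB97M-V/def2-TZVP by 0.1 kcal/mol: within the allowance; without the median added the miss is 2.0 kcal/mol; this step is itself among the 363 steps counted.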